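`C[N:3]([N:2]=O)[CH:9](C)[CH2:6]C`

The ring in which the bonds change at the saddle point has four atoms, N2, N3, C9 and C6, and the reaction as drawn is `C[N:3]([N:2]=O)[CH:9](C)[CH2:6]C>>C/[N:3]=[CH:9]\C.C[CH2:6][N:2]=O`.

Which atoms are joined at the start? N3 carries a methyl group, N2 and C9. N2 carries the oxygen. C9 carries a methyl group and C6, and C6 carries the remaining methyl group.

What has to change to reach the two products? C6-N2 forms. C9-C6 breaks and N3-N2 breaks. C9-N3 rises to a double bond. One molecule thus splits into two: N3 stays with C9, and N2 with its oxygen ends up on C6.

Where do the structures come from? The saddle point and the minima on both sides were optimised at B3LYP-D3(BJ)/def2-SVP. The levels M06-2X/def2-TZVP and ωB97M-V/def2-TZVP enter as single points on those geometries.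

How high is the barrier at the level of the geometries? Energies are given in electronic energy at B3LYP-D3(BJ)/def2-SVP in the gas phase, unless something else is named, and a barrier is counted from the minimum at the reactant end of the path. For this saddle point the calculation gives a barrier of 86.3 kcal/mol in electronic energy above the minimum at the reactant end of the path at B3LYP-D3(BJ)/def2-SVP in the gas phase.

What do the two single-point levels give for that barrier? The first of them yields a barrier of 91.5 kcal/mol in electronic energy above the minimum at the reactant end of the path at M06-2X/def2-TZVP//B3LYP-D3(BJ)/def2-SVP in the gas phase. The second yields a barrier of 91.6 kcal/mol in electronic energy above the minimum at the reactant end of the path at ωB97M-V/def2-TZVP//B3LYP-D3(BJ)/def2-SVP in the gas phase.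

And what separates the two ends of the path? Here the starting level delivers a reaction energy in electronic energy between the minima at the two ends of the path at B3LYP-D3(BJ)/def2-SVP in the gas phase that comes to 28.0 kcal/mol. Next stands a reaction energy in electronic energy between the minima at the two ends of the path at M06-2X/def2-TZVP//B3LYP-D3(BJ)/def2-SVP in the gas phase that comes to 26.1 kcal/mol. The last level gives a reaction energy in electronic energy between the minima at the two ends of the path at ωB97M-V/def2-TZVP//B3LYP-D3(BJ)/def2-SVP in the gas phase that comes to 26.0 kcal/mol.

How far does each single-point barrier lie from the barrier at the level of the geometries? Take the levels in the order used so far. Going from B3LYP-D3(BJ)/def2-SVP to M06-2X/def2-TZVP//B3LYP-D3(BJ)/def2-SVP, in electronic energy in the gas phase, raises the barrier, counted from the minimum at the reactant end of the path, by 5.2 kcal/mol. Then, going from B3LYP-D3(BJ)/def2-SVP to ωB97M-V/def2-TZVP//B3LYP-D3(BJ)/def2-SVP, in electronic energy in the gas phase, raises the barrier, counted from the minimum at the reactant end of the path, by 5.3 kcal/mol.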